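The same two molecules start all four paths: `[CH:7]#[N+:4][O-:8]` and `O=C1C=CC(=O)[CH:2]=[C:3]1F`, a six-membered ring with two carbonyl groups and one fluorine, here on C3. The ring offers two carbon-carbon double bonds. One of them, C2-C3, bears the fluorine. The other appears when the same ring is labelled as `O=C1C=C(F)C(=O)[CH:1]=[CH:10]1`, where it is C1-C10. C7 and O8, the two ends of the small molecule, can add across either double bond, and in either sense, which makes four ways.

On path 3, C7-C3 and O8-C2 form, giving `O=C1C=CC(=O)[C@@:3]2(F)[CH:7]=[N:4][O:8][C@@H:2]12`. On path 2, C7-C1 and O8-C10 form, giving `O=C1C=C(F)C(=O)[C@@H:1]2[CH:7]=[N:4][O:8][C@H:10]12`. On path 4, C7-C2 and O8-C3 form, giving `O=C1C=CC(=O)[C@:3]2(F)[O:8][N:4]=[CH:7][C@H:2]12`. On path 1, C7-C10 and O8-C1 form, giving `O=C1C=C(F)C(=O)[C@@H:1]2[O:8][N:4]=[CH:7][C@H:10]12`. Two bonds form on each path. C2-C3 drops to a single bond on paths 3 and 4, and C1-C10 does so on paths 2 and 1, while C7-N4 drops from a triple to a double bond on every path. At each transition state the reacting atoms form a ring of five atoms.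

The drawings stop there, and three things still have to be known. How far have the new bonds come at each transition state? How high is each barrier? Can any two paths be told apart at all? Two conventions come before any answer. For the bonds, the charges are IAO charges and the bond orders are of Wiberg's kind, in the IAO basis, at B3LYP-D3(BJ)/def2-SVP. For the energies, unless something else is named, an energy here is an electronic energy at ωB97M-V/def2-TZVP on geometries from B3LYP-D3(BJ)/def2-SVP in the gas phase and a barrier is counted from the separated molecules.

Take path 3. How far have its bonds come? In the optimised structure, C7-C3 has made 37% of its change in bond order at the transition state of path 3, and O8-C2 has made 26% of its change in bond order. And its height? The calculation arrives at a barrier of 15.5 kcal/mol in electronic energy above the separated molecules at ωB97M-V/def2-TZVP//B3LYP-D3(BJ)/def2-SVP in the gas phase on path 3.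

Path 2 gets the same two questions. Here C7-C1 has made 34% of its change in bond order at the transition state of path 2, and O8-C10 has made 25% of its change in bond order. This path shows a barrier of 11.3 kcal/mol in electronic energy above the separated molecules at ωB97M-V/def2-TZVP//B3LYP-D3(BJ)/def2-SVP in the gas phase on path 2.

Path 4 returns to the double bond with the fluorine, its ends swapped. Now C7-C2 has made 33% of its change in bond order at the transition state of path 4, and O8-C3 has made 19% of its change in bond order. The computed height is a barrier of 12.1 kcal/mol in electronic energy above the separated molecules at ωB97M-V/def2-TZVP//B3LYP-D3(BJ)/def2-SVP in the gas phase on path 4.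

Path 1 remains. In its structure, C7-C10 has made 34% of its change in bond order at the transition state of path 1, and O8-C1 has made 23% of its change in bond order. This path has a barrier of 10.9 kcal/mol in electronic energy above the separated molecules at ωB97M-V/def2-TZVP//B3LYP-D3(BJ)/def2-SVP in the gas phase on path 1.

Can paths 1 and 2 be separated? The barrier in electronic energy above the separated molecules at ωB97M-V/def2-TZVP//B3LYP-D3(BJ)/def2-SVP in the gas phase of path 1 and that of path 2 lie 0.4 kcal/mol apart, which counts as about the same, and path 1 and path 2 lie too close to name a winner. What of path 4 beside path 2? Here the barrier in electronic energy above the separated molecules at ωB97M-V/def2-TZVP//B3LYP-D3(BJ)/def2-SVP in the gas phase on path 4, 12.1 kcal/mol, and that on path 2, 11.3 kcal/mol, are about the same. And path 3? The barrier in electronic energy above the separated molecules at ωB97M-V/def2-TZVP//B3LYP-D3(BJ)/def2-SVP in the gas phase on path 3, 15.5 kcal/mol, is higher than that on path 1, 10.9 kcal/mol.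

How do the four products stand against the starting molecules? In rising order of the reaction energy in electronic energy between the separate, relaxed molecules of the two sides at ωB97M-V/def2-TZVP//B3LYP-D3(BJ)/def2-SVP in the gas phase: path 4, -47.5 kcal/mol; path 1, -40.8 kcal/mol, and path 2, -40.5 kcal/mol, about the same; path 3, -37.1 kcal/mol.

What differs at the ring carbons while the bonds are forming? On paths 3 and 4 the atom to ask about is C3, the one with the fluorine. The calculation places a charge of 0.24 e on C3 at the transition state of path 3 and a charge of 0.29 e on C3 at the transition state of path 4. Path 2 has a charge of -0.19 e on C1 at the transition state of path 2 and a charge of -0.14 e on C10. Path 1 has a charge of -0.18 e on C10 at the transition state of path 1 and a charge of -0.15 e on C1.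

One question is left: where along the path do these saddle points stand? Here the transition state is early in all four paths.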